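In `CC(C)(C)Oc1ccc(-[c:4]2[n:3][s:1][c:8](=O)[o:9]2)s1>>CC(C)(C)Oc1ccc([C:4]#[N+:3][S-:1])s1.O=[C:8]=[O:9]`, the bonds to be broken are C4-O9 and S1-C8, and no pair of atoms that stands apart on the left is joined on the right.

The step drawn here, read from left to right, is a loss of carbon dioxide from a 1,3,4-oxathiazol-2-one to a nitrile sulfide.

The reactant is one molecule built from two linked rings. The five-membered ring holds the reacting atoms in the sequence C4, N3, S1, C8, O9 and back to C4. C8 has three neighbours: S1, O9 and an exocyclic carbonyl oxygen. C4 also has three neighbours: N3, O9 and a carbon of the second ring, a thiophene. That carbon is one of the two flanking the thiophene sulfur, and the other flanking carbon bears a tert-butoxy group. The reactant carries no formal charges as drawn.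

Loss of C4-O9 and S1-C8 opens the five-membered ring at two places and divides its atoms between two molecules. The first is the nitrile sulfide, an open chain that runs from the thiophene-bearing C4 through N3 to S1 at its end. C4-N3 is drawn there as a triple bond, and C4 has two neighbours, N3 and the thiophene carbon. N3 carries a formal positive charge, and S1, bonded to N3 alone, carries a formal negative charge. The second molecule is carbon dioxide, where C8 has two neighbours, O9 and the former carbonyl oxygen. C8-O9 rises to a double bond.

Electronic energies in the gas phase are used throughout; each reaction energy is taken between the separate, relaxed molecules of the two sides; the geometries come from B3LYP-D3(BJ)/def2-SVP and stay the same at both levels.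

The reaction energy of this step is 8.6 kcal/mol at B3LYP/def2-SVP, 13.5 kcal/mol at B3LYP-D3(BJ)/def2-SVP: the reaction energy shifts by +4.9 kcal/mol.

Over 261 counted steps of this class, the shift has a median of +4.8 kcal/mol, eight of ten from +4.5 kcal/mol to +5.3 kcal/mol; among those counted, this step lies inside that span.

For a further step of this class, its reaction energy at B3LYP/def2-SVP plus 4.8 kcal/mol stands for the one at B3LYP-D3(BJ)/def2-SVP, give or take 0.5 kcal/mol, as far as that span reaches from the median; such a margin covers the move from one level to the other and says nothing of the error left at the second.

Applied to this step, the rule turns 8.6 kcal/mol into 13.4 kcal/mol (plus 4.8 kcal/mol); at B3LYP-D3(BJ)/def2-SVP the calculation gives 13.5 kcal/mol; the difference, 0.1 kcal/mol, is inside the margin.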